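Let us put the step on the board and read it slowly: `C[C:6]#[N+:7][CH2-:1].COC(OC)[C:8](C)=[CH2:5]>>COC(OC)[C@@:8]1(C)[C:6](C)=[N:7][CH2:1][CH2:5]1`. The forecaster reasoned that the methylene end at C1 would be carbanion-like and the most reactive site of the left-hand molecule.

The step drawn here, read from left to right, is a 1,3-dipolar cycloaddition of a nitrile ylide to an alkene. To keep our names straight, partner A is `[CH2-:1][N+:7]#[C:6]C`, which bears C1, C6 and N7, and partner B is `[CH2:5]=[C:8](C)C(OC)OC`, which bears C5 and C8. From the drawing we can read this much: C6 carries a methyl group, C8 carries a methyl group and a dimethoxymethyl group, and C5 is a terminal methylene. Two bonds form, C1-C5 and C6-C8. The product is a five-membered cyclic imine. C8 ends up quaternary.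

The forecaster expected the approach of C1 to the exposed carbon C5 to be the main interaction. It reasoned that the acetal group on C8 would help a little and that the alkene would stay essentially unactivated. It judged that this should weigh on the barrier. The forecaster pictured C1-C5 as the shorter contact at the transition state; it pictured C6-C8 as long and weakly bonding. It reasoned that the substituted carbon C8 would be the harder end to join. It reasoned that a reactive dipole and very uneven bonding would put the transition state early on the path.

We turn now to the calculation and go to the saddle point, where it finds a single imaginary frequency of 309i cm-1. Let us measure the contact at the terminal carbon: the optimised structure has C1-C5 at 2.50 Å at the transition state. The forecast of 2.20 Å for C1-C5 is 0.30 Å shorter than the calculated value. At the other pair of atoms we read C6-C8 at 2.43 Å. The forecast of 2.70 Å for C6-C8 is 0.27 Å longer than the calculated value. The guess that C1-C5 would be the shorter contact does not hold, and the contacts are more even than the forecaster pictured. We can set both beside the finished ring, which carries C6-C8 at 1.54 Å at the product end of the path and C1-C5 at 1.54 Å. What moves as we cross the saddle point? Of the stretching of the two forming bonds in the imaginary mode, C1-C5 makes up 68%.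

Energy comes next, and we fix our convention here: unless something else is named, barriers are counted from the complex of the two partners and given in electronic energy, in the gas phase, at ωB97M-V/def2-TZVP//B3LYP-D3(BJ)/def2-SVP. Which orbital pair across the two partners stands closest? The gap from the HOMO of partner A to the LUMO of partner B at B3LYP-D3(BJ)/def2-SVP, 5.6 eV, is smaller than the gap from the HOMO of partner B to the LUMO of partner A at B3LYP-D3(BJ)/def2-SVP, 6.8 eV. Then we pay for the shapes that the partners must take at the saddle point, and the electronic distortion energy of partner A at B3LYP-D3(BJ)/def2-SVP in the gas phase, 10.4 kcal/mol, is larger than that of partner B, 5.6 kcal/mol. Set against that cost we have an electronic interaction energy of -13.1 kcal/mol between the two distorted partners at the transition state at B3LYP-D3(BJ)/def2-SVP in the gas phase. The 10.4 kcal/mol of electronic energy to distort partner A, the 5.6 kcal/mol of electronic energy to distort partner B and the electronic interaction energy of -13.1 kcal/mol between them add up to the barrier of 2.9 kcal/mol in electronic energy above the separated molecules at B3LYP-D3(BJ)/def2-SVP in the gas phase. The climb we came for is a barrier that comes to 10.3 kcal/mol in electronic energy above the complex of the two partners at ωB97M-V/def2-TZVP//B3LYP-D3(BJ)/def2-SVP in the gas phase. The blind forecast of 12.0 kcal/mol for the barrier in electronic energy above the complex of the two partners at ωB97M-V/def2-TZVP//B3LYP-D3(BJ)/def2-SVP in the gas phase lies 1.7 kcal/mol over the calculated value and counts as a hit. The whole step carries a reaction energy that comes to -72.6 kcal/mol in electronic energy between the minima at the two ends of the path at ωB97M-V/def2-TZVP//B3LYP-D3(BJ)/def2-SVP in the gas phase.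

One definition now: by bond order is meant the Wiberg bond order in the IAO basis, by charge the IAO charge, at B3LYP-D3(BJ)/def2-SVP. How far have the bonds come at the saddle point? The two new contacts carry a bond order of 0.21 for C6-C8 at the transition state and a bond order of 0.24 for C1-C5. Beside them, the alkene bond of partner B and the carbon-nitrogen bond of partner A show a bond order of 1.66 for C8-C5 and a bond order of 1.45 for C1-N7. On average the two forming bonds stand at 23% of their change in bond order, and the calculation assigns a synchronicity of 0.96 at the transition state. C1-C5 and C6-C8 are about equally far along at the transition state. Along the path the bonds change in one stage. The blind forecast that the transition state would be early holds: the saddle point is early.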